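`C/[CH:1]=[N+:9](/C)[O-:3].O=C/[CH:2]=[CH:8]/C(F)(F)F`

In the drawing, C1 carries a methyl group, N9 carries a second methyl group and O3, and the alkene has a formyl group on C2 and a trifluoromethyl group on C8: `C/[CH:1]=[N+:9](/C)[O-:3].O=C/[CH:2]=[CH:8]/C(F)(F)F>>C[C@H:1]1[N:9](C)[O:3][C@@H:8](C(F)(F)F)[C@@H:2]1C=O`. Two bonds form, C1-C2 and O3-C8. C1-N9 drops to a single bond, C2-C8 drops to a single bond, and a ring of five atoms closes.

As drawn, from left to right, this step is a 1,3-dipolar cycloaddition of a nitrone to an alkene.

The transition state in question is endo, with the formyl group s-cis to the reacting double bond beside it. What should the barrier be? The forecaster reasoned that the formyl and trifluoromethyl groups pull electron density from the alkene. That pull should lower the alkene's empty orbital and narrow the gap to the filled orbital of the nitrone, and the barrier should come down with it. And what of the energy of the whole step? The forecaster argued that a carbon-carbon pi bond and a carbon-nitrogen pi bond would be traded for two sigma bonds. It expected the weak nitrogen-oxygen single bond in the new ring to be a cost, and it judged that the adduct should still be clearly favoured.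

Now, what has to be fixed before any height means something? What follows is electronic energy at ωB97M-V/def2-TZVP on geometries from B3LYP-D3(BJ)/def2-SVP in the gas phase, with each barrier counted from the separated molecules, wherever nothing else is named. For the step as drawn, the calculation gives a 4.5 kcal/mol barrier at ωB97M-V/def2-TZVP//B3LYP-D3(BJ)/def2-SVP in the gas phase, in electronic energy, above the separated molecules. The blind forecast of 14.0 kcal/mol for the barrier in electronic energy above the separated molecules at ωB97M-V/def2-TZVP//B3LYP-D3(BJ)/def2-SVP in the gas phase lies 9.5 kcal/mol over the calculated value.

Is that the number to carry away? Zero-point motion enters next, and the saddle point stands at a 6.5 kcal/mol barrier at ωB97M-V/def2-TZVP//B3LYP-D3(BJ)/def2-SVP in the gas phase, in electronic energy with zero-point energy, above the separated molecules. Thermal terms bring a 5.6 kcal/mol barrier at ωB97M-V/def2-TZVP//B3LYP-D3(BJ)/def2-SVP in the gas phase, in enthalpy, above the separated molecules.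

The free energy of activation is the gap in free energy between the saddle point and the reactants, the quantity on which a rate constant depends. Its plain harmonic form comes to a 20.7 kcal/mol barrier at ωB97M-V/def2-TZVP//B3LYP-D3(BJ)/def2-SVP in the gas phase, in free energy (harmonic, 1 atm), above the separated molecules. A different treatment of the low modes leaves a 20.8 kcal/mol barrier at ωB97M-V/def2-TZVP//B3LYP-D3(BJ)/def2-SVP in the gas phase, in free energy (low modes after Grimme, 1 atm), above the separated molecules. The standard state is the remaining choice, and with it comes an 18.9 kcal/mol barrier at ωB97M-V/def2-TZVP//B3LYP-D3(BJ)/def2-SVP in the gas phase, in free energy (low modes after Grimme, 1 M), above the separated molecules.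

But must the count begin with the molecules apart? The minimum at the reactant end of the path offers another start. From there the calculation reports a 10.2 kcal/mol barrier at ωB97M-V/def2-TZVP//B3LYP-D3(BJ)/def2-SVP in the gas phase, in electronic energy, above the complex of the two partners. The free-energy counterpart is a 12.3 kcal/mol barrier at ωB97M-V/def2-TZVP//B3LYP-D3(BJ)/def2-SVP in the gas phase, in free energy (low modes after Grimme, 1 M), above the complex of the two partners.

How far apart do the two zeros lie? Counted from the complex of the two partners the barrier in electronic energy at B3LYP-D3(BJ)/def2-SVP in the gas phase is 10.9 kcal/mol higher than counted from the separated molecules. One caution: in a basis of this size each partner borrows the other's basis functions once the two are close, which lowers the complex and the transition state by a few kcal/mol against the separated molecules (basis-set superposition).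

Where does the step lead? The step delivers a -33.0 kcal/mol reaction energy at ωB97M-V/def2-TZVP//B3LYP-D3(BJ)/def2-SVP in the gas phase, in electronic energy, between the separate, relaxed molecules of the two sides. The blind forecast of -30.0 kcal/mol for the reaction energy in electronic energy between the separate, relaxed molecules of the two sides at ωB97M-V/def2-TZVP//B3LYP-D3(BJ)/def2-SVP in the gas phase lies 3.0 kcal/mol over the calculated value. The path itself has a -26.4 kcal/mol reaction energy at ωB97M-V/def2-TZVP//B3LYP-D3(BJ)/def2-SVP in the gas phase, in electronic energy, between the minima at the two ends of the path. Beside it stands a -18.0 kcal/mol reaction energy at B3LYP-D3(BJ)/def2-SVP in the gas phase, in electronic energy, between the minima at the two ends of the path.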